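Start with what you can read off the drawing. In `CCC[N:1](C)C` the nitrogen N1 carries two methyl groups and a propyl group, and in `C[CH:8](C)[Cl:9]` the carbon C8 carries two methyl groups, one hydrogen and the chlorine Cl9. What has to happen? Here is the step: `CCC[N:1](C)C.C[CH:8](C)[Cl:9]>>CCC[N+:1](C)(C)[CH:8](C)C.[Cl-:9]`. The bond N1-C8 forms and the bond C8-Cl9 breaks. Neither partner bears a charge as drawn, yet N1 ends up with four carbon neighbours and a formal positive charge, and Cl9 leaves as chloride. The step drawn here, read from left to right, is a Menshutkin reaction (an amine with an alkyl halide).

What would you expect from these structures alone? The forecaster reasoned that N1 should be a good nucleophile. It thought that the two methyl groups on C8 would make the attack on that carbon harder than at a primary halide. The forecaster judged that chloride would be only a moderate leaving group, and it expected that to add to the barrier. The forecaster reasoned that C8 would have to loosen its grip on Cl9 before the new bond to N1 was well developed. It expected the carbon-chlorine bond to change earlier. The forecaster assumed that the ion pair would lie near or above the reactants in energy, and it concluded that the transition state would be central. It pictured a single saddle with no intermediate, and it expected a path in one stage.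

Now to the calculation. Barriers are counted from the complex of the two partners; the geometries were optimised in that medium too; unless something else is named they are given in electronic energy, in a conductor-like polarizable continuum model of acetonitrile, at B3LYP-D3(BJ)/ma-def2-SVP (with p functions on hydrogen). By bond order is meant the Wiberg bond order in the IAO basis, by charge the IAO charge.

Put your eye on N1-C8 and C8-Cl9. 4% into the stretch of the path in which the bonds change, the electronic energy at B3LYP-D3(BJ)/ma-def2-SVP (with p functions on hydrogen) in a conductor-like polarizable continuum model of acetonitrile stands at 4.1 kcal/mol above the complex of the two partners; N1-C8 is 2.84 Å long (bond order 0.03), C8-Cl9 is 2.03 Å long (0.79).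

Where does the transition state lie? The transition state comes at 38% of the stretch of the path in which the bonds change. The blind forecast that the transition state would be central holds: judged by how far the bond changes have come, the transition state is central.

How high is that saddle point? The calculation gives a barrier in electronic energy above the complex of the two partners at B3LYP-D3(BJ)/ma-def2-SVP (with p functions on hydrogen) in a conductor-like polarizable continuum model of acetonitrile that comes to 10.9 kcal/mol. Beside it stands a barrier in electronic energy above the complex of the two partners at ωB97M-V/def2-TZVP//B3LYP-D3(BJ)/ma-def2-SVP (with p functions on hydrogen) in a conductor-like polarizable continuum model of acetonitrile that comes to 19.0 kcal/mol. The blind forecast of 24.0 kcal/mol for the barrier in electronic energy above the complex of the two partners at B3LYP-D3(BJ)/ma-def2-SVP (with p functions on hydrogen) in a conductor-like polarizable continuum model of acetonitrile lies 13.1 kcal/mol over the calculated value.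

Do the two bonds change together or one after the other? C8-Cl9 reaches half of its change at 33% of the stretch of the path in which the bonds change, and N1-C8 reaches half of its change at 60% of that stretch. Turn to C8, the atom that both bonds share. At the transition state, C8-Cl9 is further along than N1-C8. Now the sequence. The blind forecast that C8-Cl9 would change before N1-C8 along the path holds: along the path N1-C8 lags behind C8-Cl9.

Further on, N1 and Cl9 are the atoms to watch. 50% into the stretch of the path in which the bonds change, the electronic energy at B3LYP-D3(BJ)/ma-def2-SVP (with p functions on hydrogen) in a conductor-like polarizable continuum model of acetonitrile stands at 9.9 kcal/mol above the complex of the two partners; N1-C8 is 2.34 Å long (bond order 0.34), C8-Cl9 is 2.58 Å long (0.25). The point at 50% of that stretch is not the path's end: its energy stands 34.4 kcal/mol above the minimum at the product end of the path. Next comes a reaction energy of -24.5 kcal/mol in electronic energy between the minima at the two ends of the path at B3LYP-D3(BJ)/ma-def2-SVP (with p functions on hydrogen) in a conductor-like polarizable continuum model of acetonitrile. At this level, and measured between these minima, the ion pair lies well below the reactants, not near or above them as the forecaster had assumed.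

And the shape of the path? The blind forecast that the path would run in one stage holds: the path runs in one stage.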